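The forecaster could see the structures of the reactants and the product, the list of bonds that change, the level and the medium. It could see nothing that the calculation had produced: the energies, the lengths and the bond orders all lay beyond its view.

Which molecules meet here? The step joins two molecules. Partner A is `[CH4:6]`, which bears H6 and C6, and partner B is `[H]/[N:8]=[C:9](\C)[C:5](=[CH2:2])N`, which bears C2, C5, N8 and C9.

What do the drawn structures require? In partner B, C2 is a methylene end joined to C5 by a double bond. C5 carries an amino group, C9 carries a methyl group, and C9 is joined to N8 by a second double bond. Two bonds form, C2-C6 and N8-H6, and one breaks, C6-H6. Along the chain, C5-C9 rises to a double bond, while C2-C5 and C9-N8 each drop to a single bond. The reacting atoms form a ring of six atoms at the transition state.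

How high should the barrier be? The forecaster reasoned that methane was the worst possible partner for such a step. It thought the carbon-hydrogen bond of methane was strong and unpolarized. It expected the nitrogen to take the hydrogen more willingly than a carbon would, and it thought that this should help. The forecaster argued that the cost of stretching the methane bond would dominate. The forecaster concluded that this cost should fix the height of the barrier, and it guessed a figure for that height.

What should the transition state look like? The forecaster pictured C2-C6 as long and loose at that point. It expected N8-H6 to be stretched during the transfer of H6. The forecaster assumed a mildly downhill step with a fairly synchronous motion, and it concluded that the transition state should be central.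

Now to the calculation, and to the height of the climb. Energies are given in electronic energy at M06-2X/def2-TZVP//B3LYP-D3(BJ)/def2-SVP in the gas phase, unless something else is named, and a barrier is counted from the separated molecules. The calculation first offers a barrier in electronic energy above the separated molecules at B3LYP-D3(BJ)/def2-SVP in the gas phase that comes to 52.7 kcal/mol. Next comes a barrier in electronic energy above the separated molecules at M06-2X/def2-TZVP//B3LYP-D3(BJ)/def2-SVP in the gas phase that comes to 59.4 kcal/mol. The blind forecast of 58.0 kcal/mol for the barrier in electronic energy above the separated molecules at M06-2X/def2-TZVP//B3LYP-D3(BJ)/def2-SVP in the gas phase lies 1.4 kcal/mol under the calculated value and counts as a hit.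

How long is the new carbon-carbon contact at the saddle point? The path ends with C2-C6 measuring 1.54 Å at the product end of the path, and the optimised structure of the saddle point has C2-C6 measuring 2.42 Å at the transition state. The forecast of 2.15 Å for C2-C6 is 0.27 Å shorter than the calculated value.

And the hydrogen on its way to nitrogen? The path ends with N8-H6 measuring 1.01 Å at the product end of the path, and the saddle point has N8-H6 measuring 1.17 Å at the transition state. The forecast of 1.35 Å for N8-H6 is 0.18 Å longer than the calculated value.

What of the bond that breaks? Its length runs from C6-H6 measuring 1.10 Å at the reactant end of the path to C6-H6 measuring 1.55 Å at the transition state.

What does it cost to bring the two molecules into this geometry? The electronic distortion energy of partner A at B3LYP-D3(BJ)/def2-SVP in the gas phase, 48.3 kcal/mol, is larger than that of partner B, 24.2 kcal/mol. Between the two, the calculation places an electronic interaction energy of -19.9 kcal/mol between the two distorted partners at the transition state at B3LYP-D3(BJ)/def2-SVP in the gas phase.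

How do the frontier orbitals of the two molecules stand? Methane has the HOMO of partner A at -10.6 eV at B3LYP-D3(BJ)/def2-SVP and the LUMO of partner A at 1.9 eV at B3LYP-D3(BJ)/def2-SVP. The chain molecule has the HOMO of partner B at -5.7 eV at B3LYP-D3(BJ)/def2-SVP and the LUMO of partner B at -0.7 eV at B3LYP-D3(BJ)/def2-SVP. The gap from the HOMO of partner B to the LUMO of partner A at B3LYP-D3(BJ)/def2-SVP, 7.6 eV, is smaller than the gap from the HOMO of partner A to the LUMO of partner B at B3LYP-D3(BJ)/def2-SVP, 9.9 eV.

How far have the bonds come at the saddle point? By bond order is meant the Wiberg bond order in the IAO basis, by charge the IAO charge, at B3LYP-D3(BJ)/def2-SVP. The bonds that form and break carry a C2-C6 bond order of 0.34 at the transition state, an N8-H6 bond order of 0.60 and a C6-H6 bond order of 0.31. The bonds of the chain carry a C9-N8 bond order of 1.42, a C5-C9 bond order of 1.29 and a C2-C5 bond order of 1.46.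

Where does the charge sit on the atoms of the new bonds? The methane carbon goes with a charge of -0.54 e on C6 at the reactant end of the path and a charge of -0.60 e on C6 at the transition state. The moving hydrogen goes with a charge of 0.15 e on H6 at the reactant end of the path and a charge of 0.22 e on H6 at the transition state. The nitrogen goes with a charge of -0.43 e on N8 at the reactant end of the path and a charge of -0.42 e on N8 at the transition state. The methylene end goes with a charge of -0.35 e on C2 at the reactant end of the path and a charge of -0.25 e on C2 at the transition state.

What remains is the shape of the path and the place of the saddle point on it. The path runs in one stage. C2-C6 has made 33% of its change in bond order at the transition state, N8-H6 has made 64% of its change in bond order, and C6-H6 has made 68% of its change in bond order. On average the three forming and breaking bonds stand at 55% of their change in bond order. The calculation also assigns a synchronicity of 0.80 at the transition state. As to the look of the transition state, the blind forecast that the transition state would be central holds: this is a central transition state.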